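The bonds to be made and broken, by label, in `C[c:6]1[cH:7][cH:2]c(=O)o[cH:1]1.FC(F)[C:3]#[CH:5]>>C[C:6]1=[CH:7][C@@H:2]2C(=O)O[C@H:1]1[C:3](C(F)F)=[CH:5]2`: C2-C5 and C1-C3 form, and none breaks. The step drawn here, read from left to right, is a Diels-Alder reaction of a 2-pyrone with an alkyne. The pyrone contributes C1 and C2, and the alkyne contributes C3 and C5. C1 stands next to the ring oxygen, and C2 stands next to the carbonyl carbon. The difluoromethyl group sits on C3, and the methyl group sits on C6. The product as drawn carries a double bond at C7-C6 and another at C5-C3.

What has to be known before a barrier for this step means anything? Which kind of energy is quoted? From which zero is it counted? How far does the number move when either choice changes?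

The convention comes in here: the level is ωB97M-V/def2-TZVP//B3LYP-D3(BJ)/def2-SVP in the gas phase and the energies are given in electronic energy, unless something else is named; a barrier is counted from the separated molecules. On this convention the step has a 19.3 kcal/mol barrier in electronic energy above the separated molecules at ωB97M-V/def2-TZVP//B3LYP-D3(BJ)/def2-SVP in the gas phase.

Is the bare electronic number enough? Adding the vibrational ground state, the calculation has a 20.0 kcal/mol barrier in electronic energy with zero-point energy above the separated molecules at ωB97M-V/def2-TZVP//B3LYP-D3(BJ)/def2-SVP in the gas phase. What about enthalpy? Here the step shows a 19.6 kcal/mol barrier in enthalpy above the separated molecules at ωB97M-V/def2-TZVP//B3LYP-D3(BJ)/def2-SVP in the gas phase. And free energy, taken at a standard pressure? The calculation now places the saddle point at a 32.5 kcal/mol barrier in free energy (harmonic, 1 atm) above the separated molecules at ωB97M-V/def2-TZVP//B3LYP-D3(BJ)/def2-SVP in the gas phase. Does the treatment of the low modes alter that figure? Handled in the Grimme manner, they give a 33.4 kcal/mol barrier in free energy (low modes after Grimme, 1 atm) above the separated molecules at ωB97M-V/def2-TZVP//B3LYP-D3(BJ)/def2-SVP in the gas phase.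

One more choice remains inside the free energy. A standard state fixes the pressure or the concentration at which a molecule's free energy is quoted, and for dissolved molecules that reference is a concentration. With the harmonic treatment, this choice gives a 30.7 kcal/mol barrier in free energy (harmonic, 1 M) above the separated molecules at ωB97M-V/def2-TZVP//B3LYP-D3(BJ)/def2-SVP in the gas phase. With the Grimme treatment, the step has a 31.5 kcal/mol barrier in free energy (low modes after Grimme, 1 M) above the separated molecules at ωB97M-V/def2-TZVP//B3LYP-D3(BJ)/def2-SVP in the gas phase.

The zero still needs checking. Two partners offer two starting points. Starting from the complex that they form, the calculation has a 25.8 kcal/mol barrier in electronic energy above the complex of the two partners at ωB97M-V/def2-TZVP//B3LYP-D3(BJ)/def2-SVP in the gas phase. Counted from the complex of the two partners the barrier in electronic energy at B3LYP-D3(BJ)/def2-SVP in the gas phase is 9.2 kcal/mol higher than counted from the separated molecules. One caution: in a basis of this size each partner borrows the other's basis functions once the two are close, which lowers the complex and the transition state by a few kcal/mol against the separated molecules (basis-set superposition). How does the free energy read from the same starting point? The step shows a 26.9 kcal/mol barrier in free energy (low modes after Grimme, 1 M) above the complex of the two partners at ωB97M-V/def2-TZVP//B3LYP-D3(BJ)/def2-SVP in the gas phase.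

Where does the step lead? The path ends with a -39.7 kcal/mol reaction energy in electronic energy between the minima at the two ends of the path at ωB97M-V/def2-TZVP//B3LYP-D3(BJ)/def2-SVP in the gas phase. The calculation also has a -35.4 kcal/mol reaction energy in electronic energy between the minima at the two ends of the path at B3LYP-D3(BJ)/def2-SVP in the gas phase.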